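Begin with the ring of atoms in which the bonds change, and for that you need the reaction as drawn: `C[CH:4](C)[C:3](C)(C)[O:8][CH:7]=[O:1]>>C[C:4](C)=[C:3](C)C.[O:8]=[CH:7][OH:1]`. The step drawn here, read from left to right, is an ester pyrolysis (syn elimination of an acid from a carboxylic or carbonic ester). At the saddle point the reacting atoms form a ring of six: H4, O1, C7, O8, C3 and C4.

Who are the players? On the left stands one molecule, `C[CH:4](C)[C:3](C)(C)[O:8][CH:7]=[O:1]`, a formate ester. Its carbonyl carbon, C7, carries one hydrogen, the doubly bonded oxygen O1 and the ester oxygen O8. O8 links C7 to C3. What sits on C3? Two methyl groups, besides O8 and C4, so C3 bears no hydrogen at all. Next door, C4 bears two methyl groups and H4, the one hydrogen on that carbon. On the right stand two molecules: `CC(C)=C(C)C`, an alkene with two methyl groups on each end of its double bond, and `O=CO`, formic acid.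

Now, what happens to the bonds? Take the hydrogen. H4 moves from carbon to oxygen: H4-C4 breaks and H4-O1 forms. Then look at the ester link: C3-O8 breaks, and this separates the alkyl part from the formyl part. Three further bonds change their order. C4-C3 rises to a double bond. O8-C7 rises to a double bond. C7-O1 drops to a single bond. Count them up: one bond forms, two break, and three change order, all in the same step.

What becomes of each oxygen? O1, the carbonyl oxygen of the ester, ends up as the hydroxyl oxygen of the acid and carries H4. O8, the ester oxygen, ends up as the carbonyl oxygen of the acid. C7 keeps its own hydrogen and stays bonded to both oxygens. And the two carbons? C3 and C4 each keep their two methyl groups and become the two ends of the new double bond.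

How far have the forming and breaking bonds come at the saddle point, and where does that place this step among its like?

How far a bond has come means the share that it has made of its change in Wiberg bond order between the path's two ends; energies are electronic, at B3LYP-D3(BJ)/def2-SVP, in the gas phase, counted from the minimum at the reactant end of the path. 40.8 kcal/mol is the barrier, +7.9 kcal/mol the reaction energy. The saddle point in numbers: H4-O1 1.44 Å (bond order 0.28), H4-C4 1.24 Å (bond order 0.54) and C3-O8 2.21 Å (bond order 0.22). At the saddle point the three forming and breaking bonds have come 51% of their way on the mean; its class, 208 steps computed alike, has a median of 53%, with eight of ten from 50% to 55%: this step lies at the lower edge of that span, within a point of its end. Of these steps the half with a reaction energy of +8.8 kcal/mol or under has its saddle points at a median of 52%, the other half at 53%: within a point of each other: in this class the two halves do not part; this step is of the less uphill half. From class to class: of the 154 classes computed alike, the third whose median reaction energies are the most downhill (-108.0 kcal/mol to -35.0 kcal/mol) has its classes' saddle points at a median of 26%, the middle third 39%, the third at the uphill end (-10.0 kcal/mol to +38.3 kcal/mol) 51%; this step's class, at +8.8 kcal/mol, is of the last third; for related steps textbooks know this direction, the more downhill the earlier the saddle point, as the Hammond postulate. Eight of ten or more of the steps of this step's class keep within 3 points of its median; allow for as much on a next step of the class.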